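What does swapping the methyl group on the alkyne for a hydroxymethyl group do to this cycloaddition?

Let's begin with the drawing: `C[C:6]#[N+:3][N-:1]c1ccccc1.C[C:7]#[CH:2]>>C[c:6]1[n:3][n:1](-c2ccccc2)[c:7](C)[cH:2]1`. On the left stands a chain of three atoms, C6, N3 and N1. C6 carries a methyl group and N1 carries a phenyl ring. The alkyne has a hydrogen on its terminal carbon C2 and a methyl group on its internal carbon C7. Two bonds form, C6-C2 and N1-C7, and the ring that closes holds C6, N3, N1, C7 and C2.

Now make the one change. In place of `[CH:2]#[C:7]C` take `[CH:2]#[C:7]CO`, and leave `CC#[N+][N-]c1ccccc1` as it is. The methyl group on C7 becomes a hydroxymethyl group. That group stands directly on an atom of a new bond. Its hydroxyl hangs on the carbon attached to C7.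

What would one expect from the structures alone? The forecaster reasoned that the hydroxymethyl group would draw mildly on the alkyne by induction, and that this would help the approach of N1. It expected the hydroxyl to reach toward N1 at the transition state. The forecaster argued that this contact would favour the transition state over the separated molecules. The hydroxymethyl member should therefore have the lower barrier, and the forecaster guessed a size for the gap.

Here the level is ωB97M-V/def2-TZVP//B3LYP-D3(BJ)/def2-SVP in the gas phase, energies are told in electronic energy and a barrier is measured from the separated molecules, save where something else is named. On the direction of the effect, the blind forecast that the hydroxymethyl member would have the lower barrier holds: the barrier in electronic energy above the separated molecules at ωB97M-V/def2-TZVP//B3LYP-D3(BJ)/def2-SVP in the gas phase for the methyl member, 7.2 kcal/mol, is higher than that for the hydroxymethyl member, 2.0 kcal/mol. The blind forecast of 2.0 kcal/mol for the gap by which the hydroxymethyl member would lie below the other, both barriers taken in electronic energy above the separated molecules at ωB97M-V/def2-TZVP//B3LYP-D3(BJ)/def2-SVP in the gas phase, came out 3.2 kcal/mol too small. Read from one member to the other, the barrier in electronic energy above the separated molecules at ωB97M-V/def2-TZVP//B3LYP-D3(BJ)/def2-SVP in the gas phase of the hydroxymethyl member lies 5.2 kcal/mol below that of the methyl member.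

Now look at the two transition states, one bond at a time. The changed group stands on C7. Start with the new bond at that carbon. Here N1-C7 at the transition state of the methyl member, 2.61 Å, is shorter than that bond at the transition state of the hydroxymethyl member, 2.68 Å. Then go to the other end of the alkyne, where C2 meets C6. There C6-C2 at the transition state of the hydroxymethyl member, 2.21 Å, is shorter than that bond at the transition state of the methyl member, 2.27 Å.

Lengths are one measure of a forming bond, and bond orders are another. Bond orders are Wiberg bond orders in the IAO basis, at B3LYP-D3(BJ)/def2-SVP. On that measure, the two members are about the same in the share of its change in bond order that C6-C2 has made and the share of its change in bond order that N1-C7 has made, all at the transition state. Seen along the path, the transition state is early in both members.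

Where does the step end? In the calculation, the reaction energy in electronic energy between the separate, relaxed molecules of the two sides at ωB97M-V/def2-TZVP//B3LYP-D3(BJ)/def2-SVP in the gas phase for the hydroxymethyl member, -111.0 kcal/mol, is lower than that for the methyl member, -107.6 kcal/mol. For comparison, the barrier in electronic energy above the separated molecules at B3LYP-D3(BJ)/def2-SVP in the gas phase for the hydroxymethyl member, -4.8 kcal/mol, is lower than that for the methyl member, 3.7 kcal/mol.

Does the N1-C7 distance at the transition state go along with the barrier in this pair?

In this pair the lower barrier in electronic energy above the separated molecules at ωB97M-V/def2-TZVP//B3LYP-D3(BJ)/def2-SVP in the gas phase goes with the longer N1-C7 distance at the transition state.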